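What sits on the reacting atoms of `ClC(Cl)(Cl)[C:2](=[NH:9])[O:1][CH2:3]/[CH:7]=[CH:4]/c1ccoc1`? C2 carries the trichloromethyl group and is bonded to the imine nitrogen N9 and to O1. O1 leads on to the methylene carbon C3, C3 is bonded to C7, and C7 is double-bonded to C4, which bears a furan ring. The step as drawn is `ClC(Cl)(Cl)[C:2](=[NH:9])[O:1][CH2:3]/[CH:7]=[CH:4]/c1ccoc1>>ClC(Cl)(Cl)[C:2]([NH:9][C@H:4](c1ccoc1)[CH:7]=[CH2:3])=[O:1]`.

The step drawn here, read from left to right, is a [3,3]-sigmatropic rearrangement of an allylic imidate to an amide (the Overman type).

Which bonds have to change? The drawing demands that N9-C4 forms and O1-C3 breaks. C2-O1 rises to a double bond and N9-C2 drops to a single bond. C3-C7 rises to a double bond and C7-C4 drops to a single bond. The reacting atoms form a ring of six atoms, and the transition state is a chair.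

What could be guessed from the structures alone? The forecaster reasoned that the trichloromethyl group would aid the break of O1-C3 by pulling electron density from C2. The furan ring on C4 should stabilise the positive character developing at that end. Both effects should lower the barrier against an allyl imidate lacking these groups. For the overall energy, the forecaster judged that the amide carbonyl with its neighbouring nitrogen lone pair would be much better stabilised than the imidate. Loss of conjugation between alkene and furan should cost a small amount. The forecaster expected a clearly exothermic step.

A sceptic first asks what kind of number is meant. What follows is electronic energy at ωB97M-V/def2-TZVP on geometries from B3LYP-D3(BJ)/def2-SVP in the gas phase, with each barrier counted from the reactant at its lowest located minimum, wherever nothing else is named.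

How high is the climb, then? The saddle point lies at a barrier of 34.9 kcal/mol above the reactant at its lowest located minimum, in electronic energy at ωB97M-V/def2-TZVP//B3LYP-D3(BJ)/def2-SVP in the gas phase.

The blind forecast of 25.0 kcal/mol for the barrier in electronic energy above the reactant at its lowest located minimum at ωB97M-V/def2-TZVP//B3LYP-D3(BJ)/def2-SVP in the gas phase came out 9.9 kcal/mol too low.

How much of that figure depends on the method? Level after level on the same structures (the saddle point and the minima on both sides, from B3LYP-D3(BJ)/def2-SVP), the barrier in electronic energy above the reactant at its lowest located minimum in the gas phase reads 29.2 kcal/mol at B3LYP-D3(BJ)/def2-SVP, 31.9 kcal/mol at B3LYP/6-31G(d), 38.0 kcal/mol at M06-2X/6-31G(d), 37.0 kcal/mol at ωB97X-D/def2-SVP and 34.9 kcal/mol at ωB97M-V/def2-TZVP.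

Each shift can be asked for separately, with the method of the geometries as the reference. Going from B3LYP-D3(BJ)/def2-SVP to B3LYP/6-31G(d)//B3LYP-D3(BJ)/def2-SVP, in electronic energy in the gas phase, raises the barrier, counted from the reactant at its lowest located minimum, by 2.7 kcal/mol. Going from B3LYP-D3(BJ)/def2-SVP to M06-2X/6-31G(d)//B3LYP-D3(BJ)/def2-SVP, in electronic energy in the gas phase, raises the barrier, counted from the reactant at its lowest located minimum, by 8.8 kcal/mol. Going from B3LYP-D3(BJ)/def2-SVP to ωB97X-D/def2-SVP//B3LYP-D3(BJ)/def2-SVP, in electronic energy in the gas phase, raises the barrier, counted from the reactant at its lowest located minimum, by 7.8 kcal/mol.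

Where does the path lead? The step delivers a reaction energy of -12.6 kcal/mol between the minima at the two ends of the path, in electronic energy at ωB97M-V/def2-TZVP//B3LYP-D3(BJ)/def2-SVP in the gas phase. The calculation also has a reaction energy of -12.9 kcal/mol between the minima at the two ends of the path, in electronic energy at B3LYP-D3(BJ)/def2-SVP in the gas phase. It adds a reaction energy of -13.7 kcal/mol between the reactant and the product, each at its lowest located minimum, in electronic energy at ωB97M-V/def2-TZVP//B3LYP-D3(BJ)/def2-SVP in the gas phase.

The blind forecast of -15.0 kcal/mol for the reaction energy in electronic energy between the reactant and the product, each at its lowest located minimum at ωB97M-V/def2-TZVP//B3LYP-D3(BJ)/def2-SVP in the gas phase came out 1.3 kcal/mol too low, which counts as a hit.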